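`C[C:6]#[N+:7][S-:1].CC[C:4](C=O)=[CH2:9]>>CC[C@@:4]1(C=O)[C:6](C)=[N:7][S:1][CH2:9]1`

`[CH:6]#[N+:7][S-:1].CC[C:4](C=O)=[CH2:9]>>CC[C@@:4]1(C=O)[CH:6]=[N:7][S:1][CH2:9]1`

One class holds both reactions shown: taken from left to right as drawn, either one is a 1,3-dipolar cycloaddition of a nitrile sulfide to an alkene.

The alkene is common to the methyl member and the hydrogen member: C4 carries an ethyl group and an aldehyde group and is double-bonded to the methylene end C9. On the left-hand side of each reaction, this alkene stands beside a separate nitrile sulfide, in which C6 is triple-bonded to N7 and N7 is bonded to S1, with a formal positive charge on N7 and a formal negative charge on S1. The right-hand side of each reaction holds one molecule, a five-membered ring of C4, C6, N7, S1 and C9 with no formal charges. Two bonds form, C6-C4 and S1-C9, and no connection between two atoms is gone. C4-C9 drops to a single bond, and C6-N7 is drawn as a double bond on the right-hand side. The one group that is changed stands on C6: a methyl group in the methyl member, a hydrogen in the hydrogen member. C6 is itself an atom whose bonds change, and the group sits directly on it on both sides: on the left-hand side on the carbon triple-bonded to N7, on the right-hand side on the ring carbon bonded to C4 and double-bonded to N7.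

Which member has the lower, that is the more negative, reaction energy is said only for differences above 1.0 kcal/mol; structures are not part of the comparison: reactants and products are the gas-phase ones in both media; one definition serves both members: right-hand side less left-hand side, taken between the separate, relaxed molecules of the two sides; the level B3LYP-D3(BJ)/def2-SVP and electronic energy are common to the four reaction energies.

The methyl member's reaction energy in the gas phase amounts to -37.6 kcal/mol, the hydrogen member's to -40.4 kcal/mol: the hydrogen member is lower in reaction energy by 2.8 kcal/mol.

In a conductor-like polarizable continuum model of toluene the reaction energy of the methyl member is -35.6 kcal/mol and that of the hydrogen member -39.3 kcal/mol; the two differ by 3.7 kcal/mol, with the hydrogen member the lower.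

The hydrogen member's reaction energy less the methyl member's equals the energy of an exchange on paper, in which the hydrogen member's reaction runs forwards and the methyl member's backwards.

The shifts from the gas phase to the conductor-like model of toluene are +2.0 kcal/mol (the methyl member) and +1.1 kcal/mol (the hydrogen member); with its sign, the difference is -2.8 kcal/mol before and -3.7 kcal/mol after the change, 0.9 kcal/mol apart.

For this class the count runs over 1,131 pairs, which draw on 621 reactions: the median shift of a reaction energy is 1.4 kcal/mol in size, the median change of a difference 0.4 kcal/mol; eight in ten differences change by 0.8 kcal/mol or less; a lower member is named in the gas phase in 879 pairs; in the conductor-like model of toluene that member stays lower in 854, gives way in 1, and the call is too close in 24; this pair is part of that count.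

For a pair of the class that was not counted, the difference in the conductor-like model of toluene can be put equal to the one in the gas phase, a rule that is off by 0.8 kcal/mol or less eight times out of ten; the lower member stays the lower in 854 of 879 pairs that can be ranked; single reaction energies are shifted at least twice as much, 1.4 kcal/mol against 0.4 kcal/mol in the median; what is measured is the change of medium, not the error of the continuum model.

The rule, applied to this pair, misses by 0.9 kcal/mol, outside the 0.8 kcal/mol allowed; the hydrogen member stays the lower member, in the gas phase and in the conductor-like model of toluene.

How often such an estimate holds was counted on some computed cases of the class; for further cases it may hold less often.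

The gas-phase reaction energies are better taken from ωB97M-V/def2-TZVP, which on the same geometries gives -45.1 kcal/mol for the methyl member and -47.9 kcal/mol for the hydrogen member.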